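Start with the groups on the reacting atoms in `CC(C)[C@H:1](C)[CH2:9][N+:7](C)(C)[O-:2]>>CC(C)[C:1](C)=[CH2:9].C[N:7](C)[OH:2]`. The step drawn here, read from left to right, is a Cope elimination. On the left you have one molecule, `CC(C)[C@H:1](C)[CH2:9][N+:7](C)(C)[O-:2]`. What sits on C1? A hydrogen, H1, a methyl group, an isopropyl group and the methylene carbon C9, and the drawing gives C1 a defined configuration. What sits on C9? Two hydrogens, C1 and the nitrogen N7. N7 carries a formal positive charge and bears two methyl groups along with O2, which carries a formal negative charge. On the right you have two molecules. One is the alkene `[CH2:9]=[C:1](C)C(C)C`, with C1 doubly bonded to C9, a methylene end, and no configuration marked at C1. The other is the hydroxylamine `C[N:7](C)[OH:2]`, in which N7 bears two methyl groups and a hydroxyl group made up of O2 and the former H1. Which bonds are new, and which are gone? H1 passes from C1 to O2: H1-O2 forms and H1-C1 breaks. C9-N7 breaks, and C1-C9 rises to a double bond. N7 and O2 carry no formal charge on the right. The two levels differ in how the energy is computed, not in the structures: the geometries are those of B3LYP-D3(BJ)/def2-SVP; each reaction energy is taken between the separate, relaxed molecules of the two sides; all energies are electronic energies in the gas phase. This step's reaction energy reads -4.9 kcal/mol at B3LYP/def2-SVP and 3.3 kcal/mol at B3LYP-D3(BJ)/def2-SVP: the reaction energy shifts by +8.2 kcal/mol; the two levels give the reaction energy opposite signs. Within the class, over 61 counted steps, the same change of level shifts the reaction energy by +8.2 kcal/mol in the median, by +6.5 kcal/mol to +10.3 kcal/mol in eight of ten; this step, one of those counted, lies inside that span. For a further step in this class, the reaction energy at B3LYP-D3(BJ)/def2-SVP is estimated as the one at B3LYP/def2-SVP plus 8.2 kcal/mol, with a margin of 2.1 kcal/mol (how far that span reaches from its median); what the margin covers is the shift's spread among the counted steps, not the error of either level. On this step -4.9 kcal/mol plus 8.2 kcal/mol gives 3.3 kcal/mol, which is the value computed at B3LYP-D3(BJ)/def2-SVP to the tenth.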